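Which bond has to be made, and which have to be broken, among the labelled atoms of `COc1cccc([C:1]#[N+:9][CH-:6][C:3](C)=[CH2:5])c1>>COc1cccc([C:1]2=[N:9][CH:6]=[C:3](C)[CH2:5]2)c1`? The step drawn here, read from left to right, is a 1,5-electrocyclisation of a C-vinyl nitrile ylide. Start on the left of the arrow. The reactant is an open chain with a formal positive charge on N9 and a formal negative charge on C6. N9 is triply bonded to C1, and C1 bears a benzene ring with a methoxy group meta to the point of attachment. C6 bears one hydrogen and is joined to C3, which carries a methyl group and a double bond to C5, a methylene end. What do you have to make? One bond forms, C1-C5, and none breaks. What becomes of the bonds around it? C3-C5 drops to a single bond, C6-C3 rises to a double bond, and the triple bond C1-N9 becomes a double bond. New in the product is a five-membered ring through C1, N9, C6, C3 and C5, free of formal charges, with C5 now a ring methylene bonded to C1. Gas phase, electronic energies, barriers from the reactant at its lowest located minimum; the geometries come from B3LYP-D3(BJ)/def2-SVP. This step's barrier reads 12.2 kcal/mol at B3LYP-D3(BJ)/def2-SVP and 10.1 kcal/mol at ωB97M-V/def2-TZVP, a move by -2.1 kcal/mol. The moves of 145 steps computed alike in its class have the median -2.7 kcal/mol; between -3.6 kcal/mol and -2.0 kcal/mol fall eight of ten moves: this step lies inside that span. To estimate the barrier at ωB97M-V/def2-TZVP of a next step computed alike, take its barrier at B3LYP-D3(BJ)/def2-SVP, add the median of the class and keep 0.9 kcal/mol as allowance; eight of ten or more of the counted steps lay inside. Before anything is added, this step's two barriers stand 2.1 kcal/mol apart; the sum comes to 9.5 kcal/mol with the median, 0.6 kcal/mol away: within the allowance. This step is one of the 145 steps counted.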